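`N[c:4]1[cH:7][cH:1][nH][cH:5]1`

The question: which bonds among C5, C1, C4 and C7 have to be made and broken in `N[c:4]1[cH:7][cH:1][nH][cH:5]1>>N[C:4]1=[CH:7][CH:1]2N[CH:5]12`, and what barrier does this step have? The steps classed with this one are steps that start from one molecule, taken from two public data sets and computed anew; they share one pattern of bonds with it: a carbon-carbon bond forms, an aromatic carbon-carbon bond becomes a double bond, two aromatic carbon-carbon bonds become single bonds and two aromatic carbon-nitrogen bonds become single bonds. Of a structure only the changing bonds, and which of them have an atom in common, decide on membership; 9 non-hydrogen atoms is the largest member's size.

The one bond to be made is C5-C1, and as drawn no bond between ring atoms is broken outright. The reactant is an aminopyrrole, an aromatic five-membered ring of four carbons and one nitrogen. Going round the ring, C4 is joined to C7, C7 to C1, C1 to the nitrogen, the nitrogen to C5, and C5 back to C4. C4 carries the amino group, while C7, C1, C5 and the ring nitrogen each carry one hydrogen. C5 and C1 are the two carbons flanking that nitrogen. C4-C5 drops to a single bond, C1-C7 drops to a single bond, and C4-C7 rises to a double bond. The product is a fused bicycle with C5-C1 as the shared edge of two new rings: a three-membered ring closed through the nitrogen and a four-membered carbon ring holding the C4-C7 double bond. C5 and C1 now each bear three ring neighbours and one hydrogen; C4 bears the amino group and C7 one hydrogen.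

One level throughout, B3LYP-D3(BJ)/def2-SVP, gas phase, geometries and harmonic frequencies included; in this class one molecule passes through the saddle point; each barrier is taken from the minimum at the reactant end of the path. To the electronic barrier is added the change in zero-point energy, the energy that a molecule's vibrations keep even at absolute zero. This step has an electronic barrier of 99.8 kcal/mol; with zero-point energy it stands at 97.1 kcal/mol: a correction of -2.7 kcal/mol. 58 of this class's steps give a median correction of -2.4 kcal/mol; their middle four fifths span -2.9 kcal/mol to -1.6 kcal/mol; the step told here lies inside that range. A margin of 0.8 kcal/mol around the electronic barrier less 2.4 kcal/mol took in at least four in five of these steps: keep it for a further step. Checked on this step itself: 97.4 kcal/mol from the rule, 97.1 kcal/mol from the calculation, a distance of 0.3 kcal/mol, inside the margin.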